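Let us begin with what sits on the reacting atoms, so here is the board: `C/[N+:2]([O-:3])=[CH:7]/c1cccc(C(F)(F)F)c1.FC(F)[C:8]#[CH:9]>>C[N:2]1[O:3][CH:9]=[C:8](C(F)F)[C@H:7]1c1cccc(C(F)(F)F)c1`. C7 carries one hydrogen and an aryl ring with a trifluoromethyl group in the meta position. It is double-bonded to N2, which bears a formal positive charge and a methyl group. O3 sits on N2 and bears the formal negative charge. On the other partner, C8 carries the difluoromethyl group and C9 carries one hydrogen.

As drawn, from left to right, this step is a 1,3-dipolar cycloaddition of a nitrone to an alkyne.

We can read the bookkeeping straight off the drawing. Two bonds form, C7-C8 and O3-C9, and a ring of five atoms closes. C7-N2 drops to a single bond, and the ring keeps a double bond between C8 and C9. The aryl ring and the difluoromethyl group end up on neighbouring ring atoms.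

What height should we write down for the climb? The forecaster reasoned that the difluoromethyl group should make the alkyne a better acceptor toward the nitrone. It thought that the trifluoromethyl group should slightly weaken the nitrone as a donor, and it judged that the two effects would partly cancel. The forecaster expected a barrier in the usual range for nitrone additions to alkynes. It also expected the two neighbouring groups to add a small cost at the transition state. For the far end of the path, the forecaster reasoned that the pi bond given up by the alkyne and the pi system of the nitrone would be exchanged for two new bonds, and it expected a strongly negative reaction energy.

Before any energy goes on the board, we fix our terms: the setting, unless another is named: electronic energy, ωB97M-V/def2-TZVP//B3LYP-D3(BJ)/def2-SVP, the gas phase, with a barrier measured from the separated molecules. For this saddle point we have a barrier that comes to 10.4 kcal/mol in electronic energy above the separated molecules at ωB97M-V/def2-TZVP//B3LYP-D3(BJ)/def2-SVP in the gas phase. On the height of this climb: the blind forecast of 16.0 kcal/mol for the barrier in electronic energy above the separated molecules at ωB97M-V/def2-TZVP//B3LYP-D3(BJ)/def2-SVP in the gas phase was 5.6 kcal/mol too high.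

Now we ask where the count starts. Move the zero to the complex that the two partners form, and the saddle point carries a barrier that comes to 17.7 kcal/mol in electronic energy above the complex of the two partners at ωB97M-V/def2-TZVP//B3LYP-D3(BJ)/def2-SVP in the gas phase. Next we ask how far apart the two zeros lie. Counted from the complex of the two partners the barrier in electronic energy at B3LYP-D3(BJ)/def2-SVP in the gas phase is 10.2 kcal/mol higher than counted from the separated molecules. The depth of the complex is no sharp number here: in a double-zeta basis close partners borrow each other's basis functions, and that lowers both the complex and the transition state by a few kcal/mol against the separated molecules.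

Now we keep every geometry as it stands and change the method and basis. With the saddle point and the minima on both sides kept as optimised at B3LYP-D3(BJ)/def2-SVP, the barrier in electronic energy above the separated molecules in the gas phase comes to 5.9 kcal/mol at B3LYP-D3(BJ)/def2-SVP, 4.6 kcal/mol at PBE0-D3(BJ)/def2-SVP, 9.7 kcal/mol at PBE0-D3(BJ)/def2-TZVP and 10.4 kcal/mol at ωB97M-V/def2-TZVP. Two of those moves we can write out as shifts. Set against B3LYP-D3(BJ)/def2-SVP, PBE0-D3(BJ)/def2-SVP//B3LYP-D3(BJ)/def2-SVP lowers the barrier, counted from the separated molecules, by 1.3 kcal/mol; both barriers are in electronic energy in the gas phase. Set against B3LYP-D3(BJ)/def2-SVP, PBE0-D3(BJ)/def2-TZVP//B3LYP-D3(BJ)/def2-SVP raises the barrier, counted from the separated molecules, by 3.8 kcal/mol; both barriers are in electronic energy in the gas phase.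

Last, one more variation on the same climb. The barrier, counted from the separated molecules, rises by 4.0 kcal/mol on the way from the gas phase into a conductor-like polarizable continuum model of acetonitrile, at B3LYP-D3(BJ)/def2-SVP, in electronic energy. The barrier, counted from the separated molecules, rises by 3.5 kcal/mol on the way from the gas phase into the SMD (solvation model based on density) continuum model of acetonitrile, at B3LYP-D3(BJ)/def2-SVP, in electronic energy. The barrier, counted from the separated molecules, rises by 2.1 kcal/mol on the way from the gas phase into a conductor-like polarizable continuum model of toluene, at B3LYP-D3(BJ)/def2-SVP, in electronic energy. The barrier, counted from the separated molecules, rises by 2.2 kcal/mol on the way from the gas phase into the SMD (solvation model based on density) continuum model of toluene, at B3LYP-D3(BJ)/def2-SVP, in electronic energy.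

That leaves the place where the step leads. The ring comes with a -52.2 kcal/mol reaction energy in electronic energy between the separate, relaxed molecules of the two sides at ωB97M-V/def2-TZVP//B3LYP-D3(BJ)/def2-SVP in the gas phase. The blind forecast of -40.0 kcal/mol for the reaction energy in electronic energy between the separate, relaxed molecules of the two sides at ωB97M-V/def2-TZVP//B3LYP-D3(BJ)/def2-SVP in the gas phase was 12.2 kcal/mol too high. The path itself has a -44.6 kcal/mol reaction energy in electronic energy between the minima at the two ends of the path at ωB97M-V/def2-TZVP//B3LYP-D3(BJ)/def2-SVP in the gas phase. We also note a -40.6 kcal/mol reaction energy in electronic energy between the minima at the two ends of the path at B3LYP-D3(BJ)/def2-SVP in the gas phase.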